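`[Pd+:4]<-1<-2([c:5]3ccc(-c4c(Cl)c(on4)C(=O)N[C@H]4C[C@@H](O)CCC4)cc3F)(<-[CH2:3]=[CH2:1]1)<-[P:2](C)(CCC[P:6]2(C)C)C`

Both sides of this step keep the same chelate on Pd4, and the chloroisoxazole amide with its hydroxycyclohexyl ring rides along untouched. Have a look at the step: `[Pd+:4]<-1<-2([c:5]3ccc(-c4c(Cl)c(on4)C(=O)N[C@H]4C[C@@H](O)CCC4)cc3F)(<-[CH2:3]=[CH2:1]1)<-[P:2](C)(CCC[P:6]2(C)C)C>>[Pd+:4]<-1<-2<-3([CH2:3][CH2:1][c:5]14c(F)cc(c[cH]24)-c1noc(C(=O)N[C@H]2C[C@H](CCC2)O)c1Cl)<-[P:2](CCC[P:6]3(C)C)(C)C`. What happens here is the shift of an aryl carbon from cationic palladium to a bound alkene. At the start Pd4 carries bis(dimethylphosphino)propane, along with the aryl ring through C5 and the alkene C3-C1 held side-on, and a fluorine sits on the ring carbon next to C5. The source of both energies and geometries is OrbMol v2, which is a neural network potential. In the drawing C5-C1 forms while Pd4-C1 breaks, Pd4-C5 loosens, Pd4-C3 becomes a σ bond and C3-C1 drops from a double to a single bond. The whole is a singly charged cation, computed without a counterion. On Pd4, C5 lies opposite P2 at the start and C3 opposite P6 at the end, and no rearranged form was calculated.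

The forecaster had the drawing, the kind of step, the method and a note on the starting form, but no number. The forecaster took the metal for a cationic centre whose small, strongly donating phosphines added little crowding, so electronics had to set the barrier. It judged that the positive charge made the alkene a good electrophilic partner, and with the alkene beside the aryl group and needing little turning, it expected a moderate barrier. The phosphorus across the metal from C5 was read as loosening Pd4-C5 and helping the shift, while the fluorine beside C5 worked the other way and added a little to the barrier. It reasoned that the distant isoxazole amide had only a small say. For the saddle point the forecaster pictured a tight arrangement, with the ring tilted to keep contact with the metal, C5 and C1 well advanced towards a bond, and Pd4-C5 only a little stretched. The forecaster reasoned that the product traded a metal-aryl bond and the held alkene for a new carbon-carbon single bond and a metal-alkyl bond at C3, which it judged clearly downhill, though a weak contact between ring and metal won back only part of the loss.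

OrbMol v2 approximates ωB97M-V/def2-TZVPD; a small network trained at that level on like steps corrected the electronic energies. At the start the alkene already lies in the plane of the other ligands, and the cost of turning it from an upright form is not counted. Barriers count from the starting form, as gas-phase electronic energy. The calculation yields a barrier that comes to 8.6 kcal/mol. A single initial conformer lies behind the barrier. Counted from the start, the final form is 15.9 kcal/mol lower. For the barrier the forecast stood at 14.0 kcal/mol, 5.4 kcal/mol too high, and for the end minus the start the forecast stood at -13.0 kcal/mol, 2.9 kcal/mol too high.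

Now the geometry, atom by atom. C5-C1 passes from 2.64 Å in the starting form to 2.02 Å at the top of the barrier and to 1.52 Å in the final form, and the guess for C5-C1 in the transition state, 2.00 Å, was 0.02 Å too short. Pd4-C5 moves from 2.06 Å in the starting form to 2.15 Å at the top of the barrier; on Pd4-C5 in the transition structure the forecaster gave 2.13 Å, which is 0.02 Å too short. At the top of the barrier Pd4-C1 is 2.35 Å; it is 2.36 Å in the starting form and 2.75 Å in the final form. Pd4-C3 goes from 2.11 Å at the top of the barrier to 2.07 Å in the final form, while C3-C1 goes from 1.35 Å through 1.42 Å at the top of the barrier to 1.52 Å. In the starting form Pd4-P2 is 2.37 Å, at the top of the barrier 2.28 Å, in the final form 2.23 Å. At the top of the barrier Pd4-P6 stands at 2.32 Å; it is 2.28 Å in the starting form and 2.39 Å in the final form. The ring that moved stays on Pd4 at the end, side-on through C5 and its neighbour. This is one step of the cycle, from a complex taken as formed.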